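Let us start with what the drawing tells us. In `C=C/C=C/[c:9]1o[cH:3][cH:4][cH:7]1` we have a furan, a five-membered ring with one oxygen, and its two carbons next to that oxygen are C9 and C3. C9 carries the butadienyl chain and has no hydrogen; C3 carries only a hydrogen. Between them, on the carbon side of the ring, lie C7 and C4. The other molecule, `O=C/[CH:5]=[CH:6]/Cl`, is an alkene with the aldehyde group on C5 and the chlorine on C6.

Now we read across to the product, `C=C/C=C/[C@:9]12O[C@H:3]([CH:4]=[CH:7]1)[C@H:6](Cl)[C@H:5]2C=O`. C9-C5 forms and C3-C6 forms. C9-C7 drops to a single bond, C4-C3 drops to a single bond, and C5-C6 drops to a single bond, while C7-C4 rises to a double bond. So the oxygen ends up as a bridge between C9 and C3, and the aldehyde-bearing carbon is joined to the carbon that holds the chain. At the saddle point the reacting atoms form a ring of six atoms, and the located approach is the exo one, with the aldehyde partner s-cis.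

How high is the climb to that saddle point, and how much does the answer depend on the level we ask? Before any value goes on the board we fix our convention: energies are given in electronic energy at B3LYP-D3(BJ)/def2-SVP in the gas phase, unless something else is named, and a barrier is counted from the separated molecules.

At the geometry's own level we write down an 11.7 kcal/mol barrier in electronic energy above the separated molecules at B3LYP-D3(BJ)/def2-SVP in the gas phase. What part of this belongs to the dispersion term? Here at B3LYP-D3(BJ)/def2-SVP, in electronic energy, the D3(BJ) dispersion term lowers the barrier, counted from the separated molecules, by 10.4 kcal/mol. With that term left off and the basis set kept, a single point yields a 22.1 kcal/mol barrier in electronic energy above the separated molecules at B3LYP/def2-SVP//B3LYP-D3(BJ)/def2-SVP in the gas phase. Changing the basis set next, we obtain a 21.1 kcal/mol barrier in electronic energy above the separated molecules at B3LYP/6-31G(d)//B3LYP-D3(BJ)/def2-SVP in the gas phase; set against B3LYP-D3(BJ)/def2-SVP, B3LYP/6-31G(d)//B3LYP-D3(BJ)/def2-SVP raises the barrier, counted from the separated molecules, by 9.4 kcal/mol, both in electronic energy in the gas phase.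

Then we turn to the remaining level on our board, where the calculation gives an 18.1 kcal/mol barrier in electronic energy above the separated molecules at M06-2X/def2-TZVP//B3LYP-D3(BJ)/def2-SVP in the gas phase. As for its distance from our starting value, set against B3LYP-D3(BJ)/def2-SVP, M06-2X/def2-TZVP//B3LYP-D3(BJ)/def2-SVP raises the barrier, counted from the separated molecules, by 6.4 kcal/mol, both in electronic energy in the gas phase.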